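In `CC(C)Oc1cccc[c:8]1[O:7][C:1](C)=[S:3]>>CC(C)Oc1cccc[c:8]1[S:3][C:1](C)=[O:7]`, the ring carbon C8 carries O7, and O7 is joined to C1, a carbon that also bears a methyl group and a double bond to S3. The ring atom next to C8 bears an isopropoxy group. In the drawn product, S3 sits on C8 and C1 bears a double bond to O7. C8-S3 forms and C8-O7 breaks, while O7-C1 rises to a double bond and C1-S3 drops to a single bond. The aryl ring thus moves from oxygen to sulfur, with C1 as the bridge between the two. The partner reaction, `C[C:1](=[S:3])[O:7][c:8]1ccccc1Oc1ccccc1>>C[C:1]([S:3][c:8]1ccccc1Oc1ccccc1)=[O:7]`, carries a phenoxy group on that same ring atom, and nothing else in the structure differs. The varied group stands on no atom that gains or loses a bond; it stands next to C8, the carbon that exchanges oxygen for sulfur.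

Two questions are open. What does replacing one group with the other do to the barrier? Does the replacement reach the bonds at C8? Here the level is ωB97M-V/def2-TZVP//B3LYP-D3(BJ)/def2-SVP in the gas phase, energies are told in electronic energy and a barrier is measured from the reactant at its lowest located minimum, save where something else is named. For the barrier itself, going from the phenoxy member to the isopropoxy member raises the barrier in electronic energy above the reactant at its lowest located minimum at ωB97M-V/def2-TZVP//B3LYP-D3(BJ)/def2-SVP in the gas phase by 1.5 kcal/mol, from 44.1 kcal/mol to 45.6 kcal/mol.

The transition states come next. The bond orders are of Wiberg's kind, in the IAO basis, at B3LYP-D3(BJ)/def2-SVP. The varied group sits beside C8, and the inquiry goes to C8-O7, the bond being lost at that carbon, and then to C8-S3, the new bond there. How long is each of the two bonds at the saddle point, how far has each come, and how evenly do they change? The two members are about the same in the C8-S3 distance, the C8-O7 distance, the mean share of their change in bond order that the two forming and breaking bonds have made and the synchronicity, all at the transition state.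

Which of the two bonds at C8 has come further within each member? At the transition state of the phenoxy member, C8-O7 and C8-S3 are about equally far along, and at the transition state of the isopropoxy member, C8-O7 and C8-S3 are about equally far along. Where on the path does the saddle point stand? The transition state is central in both members.

Where does the step end, once the aryl ring rests on sulfur? The reaction energy in electronic energy between the reactant and the product, each at its lowest located minimum at ωB97M-V/def2-TZVP//B3LYP-D3(BJ)/def2-SVP in the gas phase for the phenoxy member, -13.3 kcal/mol, and that for the isopropoxy member, -13.1 kcal/mol, are about the same.

The final comparison takes the same pair of transition states at the level used to optimise the geometries, where the barrier in electronic energy above the reactant at its lowest located minimum at B3LYP-D3(BJ)/def2-SVP in the gas phase for the phenoxy member, 41.9 kcal/mol, is lower than that for the isopropoxy member, 43.6 kcal/mol.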